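I start with what the forecaster could see. It had the two drawn structures, the list of bonds that change, the method and the medium. It had no energy, no length and no bond order from the calculation. I put myself in the same seat and read the drawing.

The whole step is `[H]/[N:3]=[N:7]\[N:2]=[CH2:1].[CH2:4]=[CH2:6]>>[H]/[N:3]=[N+:7]1\[N-:2][CH2:1][CH2:4][CH2:6]1`. To fix the names, partner A is `[H]/[N:3]=[N:7]\[N:2]=[CH2:1]`, which bears C1, N2, N3 and N7, and partner B is `[CH2:4]=[CH2:6]`, which bears C4 and C6. Partner A is an open chain. Its methylene end is C1. C1 is double-bonded to N2 in the drawing. N2 is joined to N7. N7 is double-bonded to N3, and N3 carries the one hydrogen on nitrogen. Partner B is two methylene groups joined by a double bond.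

What has to happen? N7-C6 forms. C1-C4 forms. Now I count the ring atoms: C1, N2, N7, C6, C4. That makes five, so a five-membered ring closes. In the drawn product, N7 bears a formal positive charge and N2 a formal negative charge. N3 stays outside the ring. The product is `[H]/N=[N+]1/CCC[N-]1`.

Now the forecast, retold. The forecaster reasoned that the charge-separated product would be less comfortable than the neutral chain. It therefore expected only a moderate driving force. The forecaster thought that the plain alkene offers no strong pairing of a giving and a taking partner, so it expected no help for the barrier from that side. On these two grounds it guessed its barrier above the encounter complex.

For the lengths, the forecaster assumed that neither end of the chain would be strongly preferred by a nonpolar alkene. It reasoned that a bond from nitrogen to carbon should form at a somewhat shorter separation than a bond between two carbons. So it expected the nitrogen end to be the closer contact and the carbon end the more distant one. For the position, the forecaster argued that a moderately exothermic step should have a transition state that is neither early nor late, and it guessed central.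

Now I turn to the calculation, geometry before energy. At the saddle point the calculation gives N7-C6 at 2.24 Å and C1-C4 at 2.23 Å at the transition state. At the far end it gives N7-C6 measuring 1.50 Å at the product end of the path and C1-C4 measuring 1.54 Å. As for the course of events, along the path the bonds change in one stage.

How far have the bonds come? One convention is needed here: by bond order is meant the Wiberg bond order in the IAO basis, by charge the IAO charge, at B3LYP-D3(BJ)/def2-SVP. The calculation says that N7-C6 has made 27% of its change in bond order at the transition state. It also says that C1-C4 has made 35% of its change in bond order. On the pair, on average the two forming bonds stand at 31% of their change in bond order. The old bonds are still there too: the calculation gives C6-C4 with a bond order of 1.62 and C1-N2 with a bond order of 1.51.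

Does charge move between the two molecules? The calculation finds that partner A has taken up 0.03 e of charge at the transition state. On the frontier orbitals, the gap from the HOMO of partner B to the LUMO of partner A at B3LYP-D3(BJ)/def2-SVP, 5.3 eV, is smaller than the gap from the HOMO of partner A to the LUMO of partner B at B3LYP-D3(BJ)/def2-SVP, 7.1 eV.

Now I need energies, and a convention comes with them: energies are given in electronic energy at ωB97M-V/def2-TZVP//B3LYP-D3(BJ)/def2-SVP in the gas phase, unless something else is named, and a barrier is counted from the complex of the two partners. The calculation gives a barrier of 26.1 kcal/mol in electronic energy above the complex of the two partners at ωB97M-V/def2-TZVP//B3LYP-D3(BJ)/def2-SVP in the gas phase. How much does the method matter? The calculation finds that on this one geometry the barrier in electronic energy above the complex of the two partners in the gas phase comes to 16.0 kcal/mol at B3LYP-D3(BJ)/def2-SVP, 24.4 kcal/mol at M06-2X/def2-TZVP and 26.1 kcal/mol at ωB97M-V/def2-TZVP. For the whole step it gives a reaction energy of -30.4 kcal/mol in electronic energy between the minima at the two ends of the path at ωB97M-V/def2-TZVP//B3LYP-D3(BJ)/def2-SVP in the gas phase.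

Where does the cost sit? On the bending of the two molecules, the electronic distortion energy of partner B at B3LYP-D3(BJ)/def2-SVP in the gas phase, 4.6 kcal/mol, is smaller than that of partner A, 18.4 kcal/mol. Set against that cost, the calculation gives an electronic interaction energy of -10.4 kcal/mol between the two distorted partners at the transition state at B3LYP-D3(BJ)/def2-SVP in the gas phase.

Now I go guess by guess. On the nitrogen end: the blind forecast of 2.18 Å for N7-C6 at the transition state came out 0.06 Å too short, which counts as a hit. On the carbon end: the forecast of 2.28 Å for C1-C4 came out 0.05 Å too long, which counts as a hit. On the place along the path: the blind forecast that the transition state would be central does not hold: the transition state is early. On the height: the blind forecast of 18.0 kcal/mol for the barrier in electronic energy above the complex of the two partners at ωB97M-V/def2-TZVP//B3LYP-D3(BJ)/def2-SVP in the gas phase came out 8.1 kcal/mol too low.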